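Start with what the drawing itself allows: `[CH2:6]=[N+:9]=[N-:4].CCOC(=O)[C:2]#[CH:1]>>CCOC(=O)[C:2]1=[CH:1][N:4]=[N:9][CH2:6]1`. At the reactant end stand two separate molecules. One is `[CH2:6]=[N+:9]=[N-:4]`, a chain of three atoms: the methylene carbon C6, the central nitrogen N9 with a formal positive charge, and the terminal nitrogen N4 with a formal negative charge. The other is `[CH:1]#[C:2]C(=O)OCC`, whose triple bond joins C1, which bears a hydrogen, to C2, which bears the ester group.

As drawn, from left to right, this step is a 1,3-dipolar cycloaddition of a diazo compound to an alkyne.

What does the right-hand side demand? C6 has to bond to C2, and N4 has to bond to C1. Two bonds form, and a ring of five atoms closes, running C2, C1, N4, N9, C6 and back to C2. The ester group stays on C2, and C6 remains a methylene carbon, now in the ring between N9 and C2. C6-N9, drawn double on the left, drops to a single bond. C2-C1 is drawn triple on the left and double on the right. The drawing leaves open how high the path climbs and where its transition state lies.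

A sceptic wants the terms settled ahead of any figure: the level is B3LYP-D3(BJ)/def2-SVP in the gas phase, the energies are given in electronic energy and a barrier is counted from the complex of the two partners, unless something else is named. For the bonds, the bond orders are of Wiberg's kind, in the IAO basis.

Take the gaps C6-C2 and N4-C1: how wide are they at a point near the start of the stretch? In the calculation, at 4% of the stretch of the path in which the bonds change, the electronic energy at B3LYP-D3(BJ)/def2-SVP in the gas phase is 7.6 kcal/mol above the complex of the two partners, with C6-C2 at 2.63 Å (bond order 0.06), N4-C1 at 2.59 Å (0.07).

Where does the transition state lie? The transition state comes at 32% of the stretch of the path in which the bonds change.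

How high does it stand? The calculation finds a barrier that comes to 14.4 kcal/mol in electronic energy above the complex of the two partners at B3LYP-D3(BJ)/def2-SVP in the gas phase. A cross-check brings a barrier that comes to 15.6 kcal/mol in electronic energy above the complex of the two partners at ωB97M-V/def2-TZVP//B3LYP-D3(BJ)/def2-SVP in the gas phase.

Is this saddle point early or late, judged by the two forming bonds? At the transition state the two forming bonds stand, on average, at 26% of their change in bond order; under 40% counts as early and over 60% as late, so it is early; the per cent of the stretch measures something else, the place on the way.

The path has a single stage.

And what do C6-C2 and N4-C1 show once the saddle point lies behind the path? Here at 51% of the stretch of the path in which the bonds change, the electronic energy at B3LYP-D3(BJ)/def2-SVP in the gas phase is 6.7 kcal/mol above the complex of the two partners, with C6-C2 at 1.98 Å (bond order 0.61), N4-C1 at 2.13 Å (0.52).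

From the point at 51% of that stretch the energy has 61.6 kcal/mol yet to fall to the minimum at the product end of the path. The step carries a -54.9 kcal/mol reaction energy in electronic energy between the minima at the two ends of the path at B3LYP-D3(BJ)/def2-SVP in the gas phase.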